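What bonds change when diazomethane adds to this substituted alkene, and how high is the barrier?

The ring of atoms in which the bonds change can be read off the reaction as drawn: `[CH2:3]=[N+:7]=[N-:5].COC(=O)[C:6](OC(C)=O)=[CH2:4]>>COC(=O)[C@@:6]1(OC(C)=O)[CH2:3][N:7]=[N:5][CH2:4]1`. Start with the diazo unit on the left, a chain of three atoms: C3, N7 and N5. C3 is a methylene end, N7 is the central nitrogen with a formal plus charge, and N5 is the terminal nitrogen with a formal minus charge. C3 and N5 are the two ends of that chain. On the right stands the alkene, with its two carbons C4 and C6. C4 is a methylene end, and C6 carries the methyl ester group and the acetoxy group.

At the saddle point, the reacting atoms C3, N7, N5, C4 and C6 form a ring of five atoms. The labels give the pairing. C3 bonds to C6, the carbon with the two groups, and N5 bonds to C4, the methylene end. So C3-C6 forms and N5-C4 forms: two new bonds, and no hydrogen moves. C3-N7 drops to a single bond, and C6-C4 drops to a single bond. N7-N5 is drawn as a double bond on both sides of the arrow.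

The product as drawn is a ring of five atoms, and in order they are C6, C3, N7, N5 and C4. The formal charges on N7 and N5 are gone, and the product is drawn without any charged atom. C3 and C4 are now methylene groups, each joined to one ring nitrogen and to C6. In the alkene C6 is bonded to C4, the ester carbon and the acetoxy oxygen, and in the product it is bonded to C3 as well. The ester group and the acetoxy group keep all their own bonds. So the drawing gives the bonds, and the height of the barrier comes from the calculation.

No structure was relaxed in a solvent: each number there rests on single points at the gas-phase geometries and is set against the gas phase; energies are electronic, at B3LYP-D3(BJ)/def2-SVP, the barrier counted from the complex of the two partners; 0.5 kcal/mol or less counts as about the same. The calculation finds a barrier of 17.6 kcal/mol in the gas phase. Acetonitrile lowers the barrier by 1.6 kcal/mol in the conductor-like model and lowers it by 2.2 kcal/mol in SMD. Toluene lowers the barrier by 0.8 kcal/mol in the conductor-like model and lowers it by 1.4 kcal/mol in SMD. Acetonitrile leaves the barrier 0.8 kcal/mol below where toluene leaves it, both in the conductor-like model. By charge is meant the IAO charge. The labelled atoms are C3, N7 and N5 of the diazo unit as drawn and C4 and C6 of the alkene as drawn; at them C3-C6 forms, N5-C4 forms, C3-N7 drops to a single bond and C6-C4 drops to a single bond. At the transition state the labelled atoms bear 0.35 e less charge, signs aside, than at the reactant end of the path. Take the 7,221 steps computed alike whose labelled atoms bear over 0.10 e less charge, signs aside, at the transition state: in every 100 of them acetonitrile in the conductor-like model lowers the barrier in 31, leaves it about the same in 37 and raises it in 32; this step is among the 31 with the lower barrier; in SMD acetonitrile lowers this step's barrier.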